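In `O=[C:3]=[C:5](c1ccoc1)/[CH:7]=[CH:1]\[CH:9]=[CH2:2]>>O=[C:3]1[CH2:2][CH:9]=[CH:1][CH:7]=[C:5]1c1ccoc1` one bond has to be made, C3-C2, and no bond breaks outright. As drawn, from left to right, this step is a six-electron ring closure of a dienylketene to a cyclohexa-2,4-dienone.

The starting material is a ketene carrying a dienyl chain. C3 is the ketene carbon: it holds the oxygen by a double bond, it is double-bonded to C5 on its other side, and it bears no hydrogen. C5 is the substituted end of the ketene. It bears a furan ring, joined through a ring carbon that is one atom removed from the ring oxygen, and it also carries the chain that starts at C7. That chain runs C7, C1, C9, C2. C7 and C1 are joined by a double bond, drawn cis, with C5 and C9 on the same side of it. C1 and C9 are joined by a single bond. C9 and C2 are joined by a double bond, and C2 is a methylene end with two hydrogens. C7, C1 and C9 each carry one hydrogen and no other group.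

Making C3-C2 reshuffles the rest of the skeleton. C3-C5 drops to a single bond. C5-C7 rises to a double bond. C7-C1 drops to a single bond. C1-C9 rises to a double bond. C9-C2 drops to a single bond.

What is new in the product is a ring of six carbons closed by C3-C2: C3 is now a ring carbonyl carbon, C2 a ring methylene, and C5 a ring alkene carbon holding the furan next to that carbonyl.

Both barriers are electronic energies in the gas phase, counted from the reactant at its lowest located minimum, on geometries from B3LYP-D3(BJ)/def2-SVP. At B3LYP/def2-SVP this step's barrier is 11.0 kcal/mol, at B3LYP-D3(BJ)/def2-SVP 9.1 kcal/mol: a move by -1.9 kcal/mol. The 63 steps of its class computed alike show -1.8 kcal/mol in the median for that change, eight of ten between -3.5 kcal/mol and -1.3 kcal/mol: this step lies inside that span. A next step of this class computed alike: its barrier at B3LYP/def2-SVP plus the class's median, give or take 1.7 kcal/mol, is what to expect at B3LYP-D3(BJ)/def2-SVP: it held in eight of ten or more of these steps. On this step itself 11.0 kcal/mol with the median added gives 9.2 kcal/mol, 0.1 kcal/mol from the 9.1 kcal/mol at B3LYP-D3(BJ)/def2-SVP: within that allowance.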